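Bonds to make and break, by label, in `C[C:1]#[N+:3][O-:2].COC[C:5]#[CH:9]>>COC[c:5]1[c:1](C)[n:3][o:2][cH:9]1`: which are they?

As drawn, from left to right, this step is a 1,3-dipolar cycloaddition of a nitrile oxide to an alkyne.

C1-C5 and O2-C9 are the two new bonds. C1-N3 drops to a double bond, and C5-C9 drops to a double bond.

What sits at these atoms? In the nitrile oxide, C1 carries a methyl group, N3 a formal positive charge and O2 a formal negative charge. In the alkyne, C5 carries a methoxymethyl group and C9 a hydrogen.

Which ends of the two molecules meet? The substituted alkyne carbon C5 binds the carbon end of the nitrile oxide, and the terminal carbon C9 binds its oxygen end.

What ring results? The product is an isoxazole, a five-membered ring with the methyl and methoxymethyl groups on neighbouring carbons.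

The zero of every barrier is the separated molecules; no structure was relaxed in a solvent model: each such model acts on the gas-phase geometries as they are; all barriers rest on electronic energies from B3LYP-D3(BJ)/def2-SVP.

For this step a barrier of 9.0 kcal/mol in the gas phase stands beside one of 10.9 kcal/mol in a conductor-like polarizable continuum model of toluene: a change of +1.9 kcal/mol.

With 285 steps of this class counted, the median of the shifts is +1.1 kcal/mol, and +0.6 kcal/mol to +1.6 kcal/mol is the span of eight in ten; this step belongs to those counted and lies above that span.

Where a further step of this class comes in, to get the barrier in the conductor-like model of toluene, add 1.1 kcal/mol to the one in the gas phase, the margin being 0.5 kcal/mol (so far does the span reach from its median); no error of a continuum model is in that margin, only the spread of the shift.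

This step's barrier by the rule is 9.0 kcal/mol plus 1.1 kcal/mol, which is 10.1 kcal/mol; the barrier computed in the conductor-like model of toluene is 10.9 kcal/mol, so that 0.8 kcal/mol lies between the two, outside the margin; without the 1.1 kcal/mol of the rule the gap is 1.9 kcal/mol.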